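Two bonds change in `C(CC)[N:6](Cc1ccc2c(cccc2)c1)CCCc1ccccc1.[CH3:9][Br:4]>>CCC[N@+:6](CCCc1ccccc1)(Cc1ccc2ccccc2c1)[CH3:9].[Br-:4]`: N6-C9 forms and C9-Br4 breaks. What happens here is an SN2 attack on an alkyl halide by a tertiary amine. In the substrate N6 carries three carbon groups, a propyl, a phenylpropyl and a naphthylmethyl. In the product it carries those three plus the methyl group taken from the bromomethane, along with a formal positive charge, and Br4 stands alone as bromide.

Anyone planning this step wants one figure for its barrier, yet one saddle point can be quoted as several figures, all correct. Three plain questions come first. How high is the barrier in bare electronic energy? What happens to that figure when free energy takes its place? And what changes if the count begins somewhere else?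

To put figures on these, energies are gas-phase electronic energy, measured from the isolated molecules, save where noted. Behind both energies and geometries stands OrbMol v2, which is a neural network potential. This step carries a barrier of 22.4 kcal/mol, in electronic energy, above the separate molecules. That is the figure to hold on to while the kind of energy changes. The barrier is that of one initial conformer.

Treating low modes after Grimme means that each vibration's entropy lies between that of a harmonic oscillator and that of a free rotor, the softer vibrations standing closer to the rotor, while zero-point energy and enthalpy stay harmonic. With that treatment in place, the barrier counted from the isolated molecules grows by 15.3 kcal/mol as free energy (Grimme's treatment of low modes, 1 atm and 298 K) takes the place of electronic energy. The free-energy figure for the step is a barrier of 37.7 kcal/mol, in free energy, above the separate molecules.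

Now the zero. A reaction of two partners offers two of them: the molecules apart, or the pair that they form with each other. Counting from the complex of the two partners instead of the separated molecules puts 7.0 kcal/mol on the electronic barrier. The step then carries a barrier of 29.4 kcal/mol, in electronic energy, above the two partners' complex. Beside it stands a barrier of 31.4 kcal/mol, in free energy, above the two partners' complex. The potential stands in for ωB97M-V in def2-TZVPD.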